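Two structures, one swap. I read the drawings. The methoxy member is `CO[C-:8]([CH:3]=[CH2:2])[N+:5]#[C:4]C`, and it goes to its ring like this: `CO[C-:8]([CH:3]=[CH2:2])[N+:5]#[C:4]C>>CO[C:8]1=[CH:3][CH2:2][C:4](C)=[N:5]1`. The 4-bromophenyl member is `C[C:4]#[N+:5][C-:8](c1ccc(Br)cc1)[CH:3]=[CH2:2]`. In each, C8 carries the formal negative charge and holds three things: the varied group, the vinyl carbon C3, and N5. N5 carries the formal positive charge and is triple-bonded to C4. C4 bears a methyl group. C3 is double-bonded to the terminal carbon C2.

Now the reacting atoms. The new bond is C4-C2, and it closes a ring. The product ring has five atoms. In the drawn product, C8-C3 rises to a double bond, C3-C2 drops to a single bond, and C4-N5 drops to a double bond. The swap sits on C8. C8 is no end of the new bond. It stands two bonds from C4 through N5, and two bonds from C2 through C3.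

I have two questions. What does methoxy against 4-bromophenyl do to the barrier? And what differs at the two ends of the new bond, at the transition state?

The barrier comes now. For the energies, unless something else is named, an energy here is an electronic energy at ωB97M-V/def2-TZVP on geometries from B3LYP-D3(BJ)/def2-SVP in the gas phase, and a barrier is counted from the reactant at its lowest located minimum. In the calculation, going from the methoxy member to the 4-bromophenyl member raises the barrier in electronic energy above the reactant at its lowest located minimum at ωB97M-V/def2-TZVP//B3LYP-D3(BJ)/def2-SVP in the gas phase by 1.1 kcal/mol, from 7.8 kcal/mol to 8.9 kcal/mol. I want the same pair on the energies of the geometry calculation alone. There, the barrier in electronic energy above the reactant at its lowest located minimum at B3LYP-D3(BJ)/def2-SVP in the gas phase for the methoxy member, 10.1 kcal/mol, is lower than that for the 4-bromophenyl member, 11.4 kcal/mol.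

I turn to the transition states. Charges are IAO charges and bond orders are Wiberg bond orders in the IAO basis, at B3LYP-D3(BJ)/def2-SVP. Where on the path do they stand? I find that the transition state is early in both members. I go to the end of the new bond reached through N5: the charge on C4 at the transition state of the 4-bromophenyl member, 0.07 e, is more positive than that at the transition state of the methoxy member, 0.01 e. Then the end reached through C3: the charge on C2 at the transition state of the 4-bromophenyl member, -0.32 e, is more negative than that at the transition state of the methoxy member, -0.29 e.

Where does the step end? Each member ends at its ring: the reaction energy in electronic energy between the separate, relaxed molecules of the two sides at ωB97M-V/def2-TZVP//B3LYP-D3(BJ)/def2-SVP in the gas phase for the methoxy member, -54.4 kcal/mol, is lower than that for the 4-bromophenyl member, -52.4 kcal/mol.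

Does the charge on C4 at the transition state go along with the barrier here?

In this pair the lower barrier in electronic energy above the reactant at its lowest located minimum at ωB97M-V/def2-TZVP//B3LYP-D3(BJ)/def2-SVP in the gas phase goes with the less positive charge on C4 at the transition state.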